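What happens atom by atom when this carbonyl oxide turns into the product drawn, and how high is the barrier of that step?

Let us look first at what the drawing places around the reacting atoms: `c1cc(C/[C:4](=[O+:8]/[O-:1])[CH2:3]c2ccncc2)ccn1>>c1cc(C/[C:4]([O:8][OH:1])=[CH:3]/c2ccncc2)ccn1`. The step drawn here, read from left to right, is a 1,4-shift of a hydrogen from the syn alkyl group of a carbonyl oxide to its end oxygen.

The reactant is a carbonyl oxide. Its central carbon, C4, is double-bonded to O8, and O8 carries O1 as the end oxygen. As drawn, O8 has a formal positive charge and O1 a formal negative charge. C4 also bears two identical arms, each a methylene group joined to a pyridine ring through the ring carbon opposite the nitrogen. One of these methylene carbons is C3, and one of its two hydrogens is H3.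

Now follow H3. The H3-C3 bond breaks, the H3-O1 bond forms, and H3 passes from C3 to O1. C3-C4 rises to a double bond, and C4-O8 drops to a single bond. The product carries no formal charges as drawn. It is a hydroperoxide: O1 bears the former H3 and is bound to O8, and O8 is bound to C4. C3 is now an alkene carbon with one hydrogen and the pyridine ring. Across the C3-C4 double bond, the drawing places O8 and that pyridine ring cis.

The level is B3LYP-D3(BJ)/def2-SVP throughout, and the kind of energy is electronic; each barrier stands above the reactant at its lowest located minimum; a solvent model enters by single points alone, on the geometries optimised in the gas phase. From the gas phase to a conductor-like polarizable continuum model of toluene this step's barrier goes from 18.7 kcal/mol to 19.9 kcal/mol, a shift of +1.2 kcal/mol with the change of medium. Taking the 62 counted steps of the class together, eight of ten shifts lie from +0.5 kcal/mol to +1.6 kcal/mol, around a median of +1.0 kcal/mol; this step is one of the counted; it lies within that span. When a further step of the class is taken up, the barrier in the gas phase plus 1.0 kcal/mol serves as the estimate of the one in the conductor-like model of toluene; the margin on that is 0.6 kcal/mol, the span's greatest distance from the median; no error of a continuum model is in that margin, only the spread of the shift; the margin of this class is larger than half of its median shift (0.6 kcal/mol against 1.0 kcal/mol): in eight of ten counted steps the barrier shifts the same way, by +0.5 kcal/mol at one end and +1.6 kcal/mol at the other. For the step at hand, 18.7 kcal/mol plus 1.0 kcal/mol gives 19.7 kcal/mol, while the conductor-like model of toluene gives 19.9 kcal/mol, and that leaves 0.2 kcal/mol, inside the margin; the barrier in the gas phase, left as it is, lies 1.2 kcal/mol from the value computed in the conductor-like model of toluene.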